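`C[Si](C)(C)[N:5]=[N+:3]=[N-:1].C[C:9]#[C:8]Br`

Five atoms carry the whole change in this step: N5, N3 and N1 of the silyl azide `C[Si](C)(C)[N:5]=[N+:3]=[N-:1]` and the two triple-bonded carbons C9 and C8 of the bromoalkyne `C[C:9]#[C:8]Br`. At the saddle point these reacting atoms form a ring of five. N5 bears the trimethylsilyl group, C9 the methyl group and C8 the bromine. Two bonds form as drawn: N5-C9 is a new bond at the silylated end of the azide, and N1-C8 is a new bond at its terminal end. The product `C[Si](C)(C)[n:5]1[n:3][n:1][c:8](Br)[c:9]1C` therefore has the methyl group on the carbon next to the silylated nitrogen and the bromine on the carbon next to N1.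

The saddle point and the minima on both sides were optimised at B3LYP-D3(BJ)/def2-SVP in the gas phase; every other level treated below is a single point on those geometries. What remains open is a matter of numbers. How high is the barrier at the geometry's own level? What does each change of level do to it, and by how much? What part does the dispersion term have in it?

As to convention, energies are given in electronic energy at B3LYP-D3(BJ)/def2-SVP in the gas phase, unless something else is named, and a barrier is counted from the separated molecules. The dispersion term can be taken by itself: at B3LYP-D3(BJ)/def2-SVP, in electronic energy, the D3(BJ) dispersion term lowers the barrier, counted from the separated molecules, by 7.6 kcal/mol.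

The changes of level come next, one name after another. For the other dispersion-corrected hybrid with the same basis set, going from B3LYP-D3(BJ)/def2-SVP to PBE0-D3(BJ)/def2-SVP//B3LYP-D3(BJ)/def2-SVP, in electronic energy in the gas phase, moves the barrier, counted from the separated molecules, by 0.5 kcal/mol, which counts as about the same. Next in the series, going from B3LYP-D3(BJ)/def2-SVP to M06-2X/6-31G(d)//B3LYP-D3(BJ)/def2-SVP, in electronic energy in the gas phase, raises the barrier, counted from the separated molecules, by 3.4 kcal/mol. For the range-separated level in its first basis set, going from B3LYP-D3(BJ)/def2-SVP to ωB97X-D/def2-SVP//B3LYP-D3(BJ)/def2-SVP, in electronic energy in the gas phase, raises the barrier, counted from the separated molecules, by 4.4 kcal/mol. With the second basis set, going from B3LYP-D3(BJ)/def2-SVP to ωB97X-D/def2-TZVP//B3LYP-D3(BJ)/def2-SVP, in electronic energy in the gas phase, raises the barrier, counted from the separated molecules, by 7.8 kcal/mol.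

These statements concern one saddle point and these levels only, and they carry no ranking of the levels. With the shifts in place, the absolute values can be set side by side for this cycloaddition: the barrier in electronic energy above the separated molecules in the gas phase, always with the saddle point and the minima on both sides as optimised at B3LYP-D3(BJ)/def2-SVP, comes to 19.3 kcal/mol at B3LYP-D3(BJ)/def2-SVP, 26.9 kcal/mol at B3LYP/def2-SVP, 22.6 kcal/mol at M06-2X/6-31G(d), 19.8 kcal/mol at PBE0-D3(BJ)/def2-SVP, 23.7 kcal/mol at ωB97X-D/def2-SVP and 27.1 kcal/mol at ωB97X-D/def2-TZVP.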